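`C[C:5](=[CH:6]/[CH:10]=[CH2:9])/[CH:8]=[CH:11]\[CH3:1]`

Which bonds have to change? H1-C9 forms and H1-C1 breaks: the hydrogen H1 leaves the methyl carbon C1 and arrives on the methylene end C9. Those two carbons are the ends of the chain C1, C11, C8, C5, C6, C10, C9. Is that the whole of it? A sceptic counts the remaining bonds along that chain. C1-C11, C8-C5 and C6-C10 each rise to a double bond; C11-C8, C5-C6 and C10-C9 each drop to a single bond. Written without labels, the reactant `C=C/C=C(C)\C=C/C` and the product `C=C/C=C(C)\C=C/C` are the same molecule, and only the atom labels tell the two sides apart.

What has to be known next? How high the barrier to this hydrogen transfer is, what the reaction energy comes to, and how far each number differs from one level to another. Before any of that, the origin of the structures needs stating. The saddle point and the minima on both sides were optimised at B3LYP-D3(BJ)/def2-SVP, and every other level below is a single point on those geometries.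

Energies are given in electronic energy at B3LYP-D3(BJ)/def2-SVP in the gas phase, unless something else is named, and a barrier is counted from the reactant at its lowest located minimum. How high is the barrier at the geometry's own level? The calculation gives a barrier of 21.0 kcal/mol in electronic energy above the reactant at its lowest located minimum at B3LYP-D3(BJ)/def2-SVP in the gas phase. Beside it stands a reaction energy in electronic energy between the separate, relaxed molecules of the two sides at B3LYP-D3(BJ)/def2-SVP in the gas phase that comes to 0.0 kcal/mol.

What happens to these numbers with a change of basis set and the same functional name? On those geometries the calculation yields a barrier of 22.0 kcal/mol in electronic energy above the reactant at its lowest located minimum at B3LYP-D3(BJ)/6-31G(d)//B3LYP-D3(BJ)/def2-SVP in the gas phase. For the two sides there is a reaction energy in electronic energy between the separate, relaxed molecules of the two sides at B3LYP-D3(BJ)/6-31G(d)//B3LYP-D3(BJ)/def2-SVP in the gas phase that comes to 0.0 kcal/mol. How large is the shift? Going from B3LYP-D3(BJ)/def2-SVP to B3LYP-D3(BJ)/6-31G(d)//B3LYP-D3(BJ)/def2-SVP, in electronic energy in the gas phase, moves the barrier, counted from the reactant at its lowest located minimum, by 1.0 kcal/mol, which counts as about the same.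

Now a level that differs in both functional and basis set. What barrier does it give? The answer is a barrier of 24.5 kcal/mol in electronic energy above the reactant at its lowest located minimum at M06-2X/6-311+G(d,p)//B3LYP-D3(BJ)/def2-SVP in the gas phase. And the two sides? Here we find a reaction energy in electronic energy between the separate, relaxed molecules of the two sides at M06-2X/6-311+G(d,p)//B3LYP-D3(BJ)/def2-SVP in the gas phase that comes to 0.0 kcal/mol. What is the shift this time? Going from B3LYP-D3(BJ)/def2-SVP to M06-2X/6-311+G(d,p)//B3LYP-D3(BJ)/def2-SVP, in electronic energy in the gas phase, raises the barrier, counted from the reactant at its lowest located minimum, by 3.5 kcal/mol.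

One level remains, again with its own functional and basis set. What does it say of the same saddle point? On the same geometries the calculation arrives at a barrier of 26.7 kcal/mol in electronic energy above the reactant at its lowest located minimum at ωB97M-V/def2-TZVP//B3LYP-D3(BJ)/def2-SVP in the gas phase. Its figure for the two sides is a reaction energy in electronic energy between the separate, relaxed molecules of the two sides at ωB97M-V/def2-TZVP//B3LYP-D3(BJ)/def2-SVP in the gas phase that comes to 0.0 kcal/mol. And the shift? Going from B3LYP-D3(BJ)/def2-SVP to ωB97M-V/def2-TZVP//B3LYP-D3(BJ)/def2-SVP, in electronic energy in the gas phase, raises the barrier, counted from the reactant at its lowest located minimum, by 5.7 kcal/mol.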